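Start with the reaction as drawn, and keep your eye on the groups at the reacting atoms: `[F:2][C:4][F:5].CC(C)(c1cccc(F)c1)[C:3]#[CH:1]>>CC(C)(c1cccc(F)c1)[C:3]1=[CH:1][C@@:4]1([F:2])[F:5]`. What sits on C4? Two fluorines, F2 and F5, and nothing else. What sits on the triple bond? C1 at one end carries a hydrogen, and C3 at the other end carries a carbon that bears two methyl groups and a phenyl ring, and that ring has a fluorine in the meta position. The step drawn here, read from left to right, is an addition of a singlet carbene to an alkyne (a cyclopropene forms).

What are you looking at on each side? On the left stand two separate molecules: difluorocarbene, in which C4 has two bonds and no formal charge, and a terminal alkyne with C1 and C3 as its triple-bonded pair. On the right stands one molecule, a difluorocyclopropene. It holds a three-membered ring. Does anything leave? No, every atom on the left stands in the product. Which bonds are new? Two bonds form, C4-C1 and C4-C3, and each joins the carbene carbon to one end of the alkyne. Which bonds are gone? None is drawn as broken. C1-C3 is a triple bond on the left and a double bond on the right, where it is the double bond of the ring. And what do you find at C4 on the product side? Four single bonds, two to fluorine and two to ring carbons.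

Both levels are run on one set of geometries, from B3LYP-D3(BJ)/def2-SVP; the energies are electronic, in the gas phase; a reaction energy is the difference between the separate, relaxed molecules of the two sides. This step's reaction energy reads -54.5 kcal/mol at M06-2X/def2-TZVP and -51.0 kcal/mol at ωB97M-V/def2-TZVP, a shift of +3.5 kcal/mol. In this class, with 239 steps counted, shifts run from +1.9 kcal/mol to +3.4 kcal/mol in eight cases of ten, with a median of +2.7 kcal/mol; among those counted, this step lies over that span. Given a further step of the class, the estimate of the reaction energy at ωB97M-V/def2-TZVP is the value at M06-2X/def2-TZVP plus 2.7 kcal/mol, usually to within 0.8 kcal/mol, that span's farthest reach from its median; the margin tells how well the one level can stand in for the other in this class, not how accurate either is. This step by the rule: -54.5 kcal/mol plus 2.7 kcal/mol comes to -51.8 kcal/mol; the value computed at ωB97M-V/def2-TZVP is -51.0 kcal/mol, 0.8 kcal/mol away, inside the margin; a step beyond the span's end nearer the median can still lie inside the margin, which is the span's longer side.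

How often such an estimate holds was counted on some computed cases of the class; for further cases it may hold less often.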